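Given the step `C(=O)(C)O[C@H]1[C@@H](O[C@@H](C)[C@H](O)[C@H]1O)O[C@@]([CH:9]=[CH2:7])(CC[C@H]1C(=CC[C@H]2C(C)(CCC[C@]12C)C)C)C.[C:3](C1CCCCC1)#[N+:1][O-:2]>>CC1([C@@H]2CC=C(C)[C@@H]([C@@]2(C)CCC1)CC[C@@]([C@@H:9]1[CH2:7][C:3](=[N:1][O:2]1)C1CCCCC1)(C)O[C@H]1[C@@H]([C@H](O)[C@@H](O)[C@H](C)O1)OC(=O)C)C`, the forecaster pictured a new ring built across the vinyl group of the substrate. As drawn, the step is a cycloaddition of a nitrile oxide to a terminal alkene. The forecaster saw the structures, the bonds that change, the method and what was asked, but no number.

In the substrate, C7 is the terminal carbon of the vinyl group, and C9 is attached to a quaternary carbon that bears a methyl group, a chain to the bicyclic framework and the oxygen of the sugar. In the cyclohexyl nitrile oxide, C3 carries the cyclohexyl ring and is triply bonded to N1, which bears O2. In the product, C7-C3 and C9-O2 are new bonds, and a ring closes through C3, N1, O2, C9 and C7.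

The forecaster reasoned that the oxygen near the vinyl group would withdraw slightly through the sigma framework. It thought that this oxygen would offer no conjugation. The forecaster concluded that the vinyl group should behave like a simple terminal alkene. It judged that a small model of the step would give the base value for the barrier. It argued that contact between the large framework of the substrate and the cyclohexyl ring would lower that value. It expected the quaternary neighbour of C9 to offset part of this gain. For the geometry, the forecaster reasoned that C7-C3 would be shorter than C9-O2 at the transition state, because C3 would meet the open terminal carbon. It expected the substituent on C9 to stretch C9-O2 beyond its length in the parent system.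

The scale is gas-phase electronic energy, from the isolated molecules. A neural network potential named OrbMol v2 gave both energies and geometries. The potential imitates ωB97M-V with def2-TZVPD. Geometries and energies both carry a correction from a small network taught on similar steps at the potential's target DFT level. The step as a whole carries an energy change of -53.2 kcal/mol between the isolated, relaxed molecules of both sides. How high is the climb? The calculation shows a barrier that comes to 11.6 kcal/mol; the blind forecast of 11.5 kcal/mol for the barrier proved 0.1 kcal/mol too low. The barrier is that of a single initial conformer.

The next question concerns the bonds at the transition state, and GFN2-xTB provided both the charges and the Wiberg bond orders. The new bonds show a C7-C3 bond order of 0.26 in the transition structure and a C9-O2 bond order of 0.18. The remaining ring bonds show a C7-C9 bond order of 1.71, a C3-N1 bond order of 2.12 and an N1-O2 bond order of 1.35. Between the partners, the substrate has given up electron density at the saddle point, and the cyclohexyl nitrile oxide has taken up electron density at the saddle point.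

That leaves the distances. The finished ring shows C7-C3 of length 1.51 Å at the path's end and C9-O2 at 1.44 Å at the product end of the path. The optimised saddle point has a C7-C3 separation of 2.19 Å at the saddle; the guess of 2.24 Å for C7-C3 turned out 0.05 Å too long. The oxygen contact in that structure shows C9-O2 measuring 2.30 Å in the transition state; the forecast of 2.38 Å for C9-O2 proved 0.08 Å too long.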